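In `CC[C:2]1=[CH:7][CH2:8][C:3](=O)[O:4][C@@H:9]1c1ccccc1>>CC/[C:2]([CH:7]=[CH2:8])=[CH:9]/c1ccccc1.O=[C:3]=[O:4]`, two bonds have to be broken, C8-C3 and C9-O4, and every other change falls on a bond that is already there. C8-C7 rises to a double bond, and so does C2-C9. O4-C3 also rises to a double bond, and C7-C2 drops to a single bond.

The ring as drawn has six members. C2 carries the ethyl group and is double-bonded to C7, C7 bears one hydrogen and is joined to the methylene carbon C8, C8 is bonded to the carbonyl carbon C3, C3 is bonded to the ring oxygen O4, and O4 is bonded to C9, which bears the phenyl group and a hydrogen and is joined back to C2. Going round this ring, each of its six bonds appears among the changes: two are cut and four alter their order. The two that are cut flank O4-C3, so C3 departs with O4 and its carbonyl oxygen as carbon dioxide. The remaining four carbons, in the sequence C8, C7, C2, C9, form a diene, with its double bonds at C8-C7 and C2-C9 and a single bond at C7-C2. The ethyl group stays on C2 and the phenyl group stays on C9, now a carbon of the diene and no longer the stereocentre of the reactant. The methylene carbon C8 ends as the terminal carbon of the diene, with two hydrogens. The structures give this list of changes and say nothing of its timing or its cost. The cost is what the calculation can supply.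

Each number in a solvent rests on single points at the gas-phase geometries, in electronic energy at B3LYP-D3(BJ)/def2-SVP, and is set against the gas phase; the barrier is counted from the minimum at the reactant end of the path; up to 0.5 kcal/mol counts as about the same. For this step the calculation gives a barrier of 38.6 kcal/mol in the gas phase. For acetonitrile, the conductor-like model lowers the barrier by 2.6 kcal/mol; SMD lowers it by 1.7 kcal/mol. For toluene, the conductor-like model lowers the barrier by 1.3 kcal/mol; SMD lowers it by 0.7 kcal/mol. In the conductor-like model the barrier comes out 1.3 kcal/mol lower in acetonitrile than in toluene. The charges are IAO charges. The labelled atoms are the ring atoms as drawn, C2, C7, C8, C3, O4 and C9, and at them C8-C3 and C9-O4 break, C8-C7, C2-C9 and O4-C3 rise to double bonds, and C7-C2 drops to a single bond. Signs aside, the labelled atoms bear about as much charge at the transition state as at the reactant end of the path. Of every 100 steps computed alike whose labelled atoms bear about as much charge, signs aside, at the transition state, acetonitrile in the conductor-like model lowers the barrier in 46, leaves it about the same in 36 and raises it in 18: this step is one of the 46 with the lower barrier; in SMD acetonitrile lowers this step's barrier. With the geometries unchanged, a better level, ωB97M-V/def2-TZVP, gives this step a gas-phase barrier of 46.7 kcal/mol.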